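The bonds to be made and broken are all in this reaction: `CC[C:4](/[CH:7]=[CH:1]\[CH:2]=[CH2:6])=[C:5]=O>>CC[C:4]1=[CH:7][CH:1]=[CH:2][CH2:6][C:5]1=O`. C5-C6 is the one new bond, and no bond breaks outright. Everything else is a shift of double bonds along the chain.

Read the starting material, `[CH2:6]=[CH:2]/[CH:1]=[CH:7]\[C:4](=[C:5]=O)CC`, from its oxygen end. The oxygen is double-bonded to C5, C5 is double-bonded to C4, and that pair of double bonds on one carbon is the ketene unit. C4 carries the ethyl group and a single bond to C7. C7 is double-bonded to C1, C1 is single-bonded to C2, and C2 is double-bonded to the methylene end, C6. That makes three carbon-carbon double bonds in a row with single bonds between them, and the double bond between C7 and C1 is drawn with C4 and C2 on the same side. Walk from C5 to C6 along the chain and you pass through C4, C7, C1 and C2, so a bond between the two ends closes a six-membered ring.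

Now the product, `CC[C:4]1=[CH:7][CH:1]=[CH:2][CH2:6][C:5]1=O`. C5 ends up as a ring ketone carbon, still double-bonded to oxygen, and C6 ends up as a ring methylene. To get there, C5-C4 drops to a single bond, C7-C1 drops to a single bond and C2-C6 drops to a single bond. C4-C7 rises to a double bond and C1-C2 rises to a double bond. As a synthetic chemist I read this as a plain ring closure: one molecule in, one molecule out, the same atoms on both sides. How high is the barrier to it?

Energies are electronic, at B3LYP-D3(BJ)/def2-SVP; the barrier is counted from the minimum at the reactant end of the path; each number in a solvent rests on single points at the gas-phase geometries and is set against the gas phase; 0.5 kcal/mol or less counts as about the same. For this closure the calculation finds a barrier of 5.9 kcal/mol in the gas phase. For acetonitrile, the conductor-like model lowers the barrier by 0.3 kcal/mol; SMD lowers it by 0.5 kcal/mol: both count as about the same as in the gas phase. The ethyl group on C4 stays untouched by all of these bond changes. For toluene, the conductor-like model lowers the barrier by 0.1 kcal/mol; SMD lowers it by 0.4 kcal/mol: both count as about the same as in the gas phase. Acetonitrile and toluene leave the barrier about where the other does, 0.2 kcal/mol apart, both in the conductor-like model. The charges are IAO charges. The labelled atoms are C1, C2, C4, C5, C6 and C7, the carbons of the chain from the ketene carbon C5 to the methylene end C6; C5-C6 forms there, C4-C7 and C1-C2 rise to double bonds, and C5-C4, C7-C1 and C2-C6 drop to single bonds. Signs aside, the labelled atoms bear about as much charge at the transition state as at the reactant end of the path. Of every 100 steps computed alike whose labelled atoms bear about as much charge, signs aside, at the transition state, acetonitrile in the conductor-like model lowers the barrier in 48, leaves it about the same in 35 and raises it in 17: this step is one of the 35 with about the same barrier; in SMD acetonitrile leaves this step's barrier about the same.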